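Start with the drawing: `CCS[C@@H]1C[C@@H:2]2[CH:5]=[CH:3][C@@:4]1(C(=O)OC)[C:6](=O)[O:8]2>>CCS[C@@H]1C[CH:2]=[CH:5][CH:3]=[C:4]1C(=O)OC.O=[C:6]=[O:8]`. C4 is a ring carbon with no hydrogen: it carries the ester group and is bonded to the lactone carbon C6, which holds a carbonyl oxygen. On one side of C4 stands the ring carbon with the ethylthio group, and on the other stands C3. C2 carries O8 and one hydrogen, and it sits between C5 and a ring methylene. The double bond C5-C3 links C2 and C4 on one side of the carbon ring, which has six members.

The step drawn here, read from left to right, is a retro-Diels-Alder loss of carbon dioxide from the bicyclic adduct of a 2-pyrone and an alkene.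

Reading across the arrow, C4-C6 and C2-O8 break in the same step. C4-C3 and C5-C2 each rise to a double bond, and C3-C5 drops to a single bond. O8-C6 rises to a double bond in the carbon dioxide that leaves.

The forecaster reasoned that losing so stable a small molecule and opening the bicycle should make the step clearly downhill. It thought the ester group on the new diene would lower the product energy further. The forecaster argued that the lactone carbonyl was itself well stabilised, and that the driving force should therefore stay moderate. For the climb, the forecaster mistakenly pictured the s-trans path, which is named only for how the ester carbonyl is turned against the forming C4-C3 double bond, as one with the leaving fragment twisted out of the best alignment with the two breaking bonds. It concluded that losing this alignment should raise the barrier.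

Now the energies. What follows is electronic energy at ωB97M-V/def2-TZVP on geometries from B3LYP-D3(BJ)/def2-SVP in the gas phase wherever nothing else is named, with each barrier counted from the reactant at its lowest located minimum. The calculation gives a barrier of 35.6 kcal/mol in electronic energy above the reactant at its lowest located minimum at ωB97M-V/def2-TZVP//B3LYP-D3(BJ)/def2-SVP in the gas phase. The blind forecast of 36.0 kcal/mol for the barrier in electronic energy above the reactant at its lowest located minimum at ωB97M-V/def2-TZVP//B3LYP-D3(BJ)/def2-SVP in the gas phase was 0.4 kcal/mol too high, which counts as a hit.

There is a second starting point, and the count from it gives a barrier of 35.6 kcal/mol in electronic energy above the minimum at the reactant end of the path at ωB97M-V/def2-TZVP//B3LYP-D3(BJ)/def2-SVP in the gas phase.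

The choice of method comes next. Here, on the geometries optimised at B3LYP-D3(BJ)/def2-SVP, the saddle point's and those of the minima on both sides, the barrier in electronic energy above the reactant at its lowest located minimum in the gas phase comes to 28.3 kcal/mol at B3LYP-D3(BJ)/def2-SVP, 26.3 kcal/mol at B3LYP-D3(BJ)/def2-TZVP, 35.2 kcal/mol at M06-2X/6-311+G(d,p), 33.4 kcal/mol at PBE0-D3(BJ)/def2-SVP and 35.6 kcal/mol at ωB97M-V/def2-TZVP. Three shifts can be read from that row. Set against B3LYP-D3(BJ)/def2-SVP, B3LYP-D3(BJ)/def2-TZVP//B3LYP-D3(BJ)/def2-SVP lowers the barrier, counted from the reactant at its lowest located minimum, by 2.0 kcal/mol, both in electronic energy in the gas phase. Next, set against B3LYP-D3(BJ)/def2-SVP, M06-2X/6-311+G(d,p)//B3LYP-D3(BJ)/def2-SVP raises the barrier, counted from the reactant at its lowest located minimum, by 6.9 kcal/mol, both in electronic energy in the gas phase. The third of them is this: set against B3LYP-D3(BJ)/def2-SVP, PBE0-D3(BJ)/def2-SVP//B3LYP-D3(BJ)/def2-SVP raises the barrier, counted from the reactant at its lowest located minimum, by 5.1 kcal/mol, both in electronic energy in the gas phase.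

Continuum solvent comes last, in two pairs. In the first pair, going from the gas phase to a conductor-like polarizable continuum model of acetonitrile at B3LYP-D3(BJ)/def2-SVP, in electronic energy, lowers the barrier, counted from the reactant at its lowest located minimum, by 1.5 kcal/mol, and going from the gas phase to the SMD (solvation model based on density) continuum model of acetonitrile at B3LYP-D3(BJ)/def2-SVP, in electronic energy, lowers the barrier, counted from the reactant at its lowest located minimum, by 1.1 kcal/mol. In the second pair, going from the gas phase to a conductor-like polarizable continuum model of toluene at B3LYP-D3(BJ)/def2-SVP, in electronic energy, moves the barrier, counted from the reactant at its lowest located minimum, by 0.7 kcal/mol, which counts as about the same, and going from the gas phase to the SMD (solvation model based on density) continuum model of toluene at B3LYP-D3(BJ)/def2-SVP, in electronic energy, moves the barrier, counted from the reactant at its lowest located minimum, by 0.4 kcal/mol, which counts as about the same.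

That leaves where the step leads. The path ends with a reaction energy of -10.8 kcal/mol in electronic energy between the minima at the two ends of the path at ωB97M-V/def2-TZVP//B3LYP-D3(BJ)/def2-SVP in the gas phase. It also shows a reaction energy of -16.1 kcal/mol in electronic energy between the minima at the two ends of the path at B3LYP-D3(BJ)/def2-SVP in the gas phase. The products, once apart, give a reaction energy of -6.6 kcal/mol in electronic energy between the separate, relaxed molecules of the two sides at ωB97M-V/def2-TZVP//B3LYP-D3(BJ)/def2-SVP in the gas phase. The blind forecast of -14.0 kcal/mol for the reaction energy in electronic energy between the separate, relaxed molecules of the two sides at ωB97M-V/def2-TZVP//B3LYP-D3(BJ)/def2-SVP in the gas phase was 7.4 kcal/mol too low.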